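Start with what sits around the reacting atoms in the drawing: `C[Se@@:2](=[O:1])[C@H:7]1CCC[CH2:5]1>>C[Se:2][OH:1].C1C[CH:7]=[CH:5]C1`. As drawn, from left to right, this step is a selenoxide syn elimination. On the left stands one molecule, a selenoxide: Se2 carries a methyl group, the oxygen O1 on a double bond, and C7 of a saturated five-membered carbon ring. C7 has one hydrogen and is bonded to the ring neighbour C5, which has two hydrogens, H5 being the one that moves. On the right stand two molecules. One is `C[Se:2][OH:1]`, where selenium holds the methyl group and a hydroxyl oxygen, O1. The other is cyclopentene, `[CH:5]1=[CH:7]CCC1`. New on the product side is H5-O1: H5 passes from C5 to O1, and H5-C5 is gone. C7-Se2 breaks as well, which separates the ring from selenium. C5-C7 rises to a double bond. The oxygen's bond to selenium is drawn double on the left and single on the right. The comparison is of electronic energies in the gas phase; one set of geometries, optimised at B3LYP-D3(BJ)/def2-SVP, serves both levels; by reaction energy is meant the difference between the separate, relaxed molecules of the two sides. This step's reaction energy reads -4.7 kcal/mol at B3LYP/def2-SVP and 3.1 kcal/mol at B3LYP-D3(BJ)/def2-SVP; the shift is +7.8 kcal/mol; so the reaction energy changes sign with the level. In this class, with 99 steps counted, the median shift is +8.2 kcal/mol and eight of ten fall between +6.4 kcal/mol and +11.7 kcal/mol; this step, one of those counted, lies inside that span. On a further step of the class, add 8.2 kcal/mol to its reaction energy at B3LYP/def2-SVP to estimate the one at B3LYP-D3(BJ)/def2-SVP, with a margin of 3.5 kcal/mol, as far as that span reaches from the median; that margin is on the change of level alone. This step by the rule: -4.7 kcal/mol plus 8.2 kcal/mol comes to 3.5 kcal/mol; the value computed at B3LYP-D3(BJ)/def2-SVP is 3.1 kcal/mol, 0.4 kcal/mol away, inside the margin.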